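Study notes: one saddle point, several barriers.

In `C[CH:8]=[N+:7]=[N-:1]` the carbon C8 carries a methyl group and a hydrogen, and N7 stands between C8 and the terminal N1. In `COC(=O)C[C:3]#[CH:2]` the alkyne end C2 carries a hydrogen, and C3 carries a methylene group bearing the methyl ester. The whole step, with labels on the reacting atoms: `C[CH:8]=[N+:7]=[N-:1].COC(=O)C[C:3]#[CH:2]>>COC(=O)C[C:3]1=[CH:2][C@H:8](C)[N:7]=[N:1]1`.

The step drawn here, read from left to right, is a 1,3-dipolar cycloaddition of a diazo compound to an alkyne.

Two bonds form here, C8-C2 and N1-C3. The product holds a five-membered ring made of C3, C2, C8, N7 and N1. C8-N7 drops to a single bond. C2-C3 is drawn triple in the alkyne and double in the product.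

Now the question for these notes: how high is the barrier of this step? Which kind of energy does a given number refer to, and from which starting point is it counted?

Begin with the plainest convention. What follows is electronic energy at ωB97M-V/def2-TZVP on geometries from B3LYP-D3(BJ)/def2-SVP in the gas phase, with each barrier counted from the separated molecules, wherever nothing else is named. On that footing the saddle point carries a barrier that comes to 13.7 kcal/mol in electronic energy above the separated molecules at ωB97M-V/def2-TZVP//B3LYP-D3(BJ)/def2-SVP in the gas phase.

Next along the ladder of energies, zero-point energy brings a barrier that comes to 14.9 kcal/mol in electronic energy with zero-point energy above the separated molecules at ωB97M-V/def2-TZVP//B3LYP-D3(BJ)/def2-SVP in the gas phase. Enthalpy brings a barrier that comes to 14.4 kcal/mol in enthalpy above the separated molecules at ωB97M-V/def2-TZVP//B3LYP-D3(BJ)/def2-SVP in the gas phase.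

The free energy of activation is the free-energy gap between the transition state and the starting point, the quantity that goes into a rate constant. The harmonic treatment comes first, and the calculation arrives at a barrier that comes to 26.4 kcal/mol in free energy (harmonic, 1 atm) above the separated molecules at ωB97M-V/def2-TZVP//B3LYP-D3(BJ)/def2-SVP in the gas phase. Treating the low modes differently gives a barrier that comes to 27.4 kcal/mol in free energy (low modes after Grimme, 1 atm) above the separated molecules at ωB97M-V/def2-TZVP//B3LYP-D3(BJ)/def2-SVP in the gas phase.

The standard state is the last thing to change on this ladder. For the harmonic treatment the saddle point has a barrier that comes to 24.5 kcal/mol in free energy (harmonic, 1 M) above the separated molecules at ωB97M-V/def2-TZVP//B3LYP-D3(BJ)/def2-SVP in the gas phase. For the Grimme treatment it has a barrier that comes to 25.5 kcal/mol in free energy (low modes after Grimme, 1 M) above the separated molecules at ωB97M-V/def2-TZVP//B3LYP-D3(BJ)/def2-SVP in the gas phase.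

From where is all this counted? Up to here the zero has been the separated molecules, and the complex of the two reactants offers another one. Electronic energy from that zero gives a barrier that comes to 18.2 kcal/mol in electronic energy above the complex of the two partners at ωB97M-V/def2-TZVP//B3LYP-D3(BJ)/def2-SVP in the gas phase. The same zero with the Grimme treatment gives a barrier that comes to 19.5 kcal/mol in free energy (low modes after Grimme, 1 M) above the complex of the two partners at ωB97M-V/def2-TZVP//B3LYP-D3(BJ)/def2-SVP in the gas phase. Counted from the complex of the two partners the barrier in electronic energy at B3LYP-D3(BJ)/def2-SVP in the gas phase is 7.0 kcal/mol higher than counted from the separated molecules. The depth of the complex is no sharp number here: in a double-zeta basis close partners borrow each other's basis functions, and that lowers both the complex and the transition state by a few kcal/mol against the separated molecules.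

Where does the step lead? The step has a -55.6 kcal/mol reaction energy in electronic energy between the minima at the two ends of the path at ωB97M-V/def2-TZVP//B3LYP-D3(BJ)/def2-SVP in the gas phase. It also has a -50.3 kcal/mol reaction energy in electronic energy between the minima at the two ends of the path at B3LYP-D3(BJ)/def2-SVP in the gas phase.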